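A: Look at the reacting atoms as drawn: `c1ccc2c(c1C(c1c3ccccc3ccc1)[C@H](C#N)[C:6]([O-:7])=O)cccc2.[CH3:2][Cl:5]>>c12ccccc1c(C(c1c3c(ccc1)cccc3)[C@H](C#N)[C:6](=O)[O:7][CH3:2])ccc2.[Cl-:5]`. O7 is the charged oxygen of a carboxylate on C6. C6 is bonded to a carbon that carries a cyano group, a hydrogen and a second carbon, and that second carbon bears two naphthalene rings. C2 is a methyl carbon whose remaining neighbour is Cl5.

B: And across the arrow?

A: O7-C2 forms and C2-Cl5 breaks. The negative charge drawn on O7 in the substrate is drawn on Cl5 in the products, and the product holds a methyl ester.

What happens here is a displacement of halide from an alkyl halide by a carboxylate.

B: How high is the saddle point of this step? And what does "the barrier" mean when one saddle point can carry several numbers?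

A: Take the plain convention: numbers mean gas-phase electronic energy, measured from the isolated molecules, where nothing else is named. The source of geometries and energies is a neural network potential named OrbMol v2. This step has a barrier that comes to 8.3 kcal/mol above the isolated molecules, in electronic energy. The path was traced from a single starting conformer.

B: What happens to that number when the vibrations enter?

A: Free energy (1 atm, 298 K, low modes treated after Grimme) in place of electronic energy raises the barrier from the isolated molecules by 12.2 kcal/mol.

B: What does that treatment of low modes do?

A: Each vibration's entropy is placed between that of a harmonic oscillator and that of a free rotor, closer to the rotor the softer the vibration, while zero-point energy and enthalpy stay harmonic.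

B: And the number itself?

A: The step has a barrier that comes to 20.5 kcal/mol above the separated molecules, in free energy.

B: From where else can the count run?

A: From the complex of both partners the electronic barrier is 12.2 kcal/mol higher than from the separated molecules.

B: What is the figure on that count?

A: The step has a barrier that comes to 20.5 kcal/mol above the complex of the two partners, in electronic energy.

B: And in free energy?

A: There the step has a barrier that comes to 21.1 kcal/mol above the partners' complex, in free energy. The potential imitates ωB97M-V/def2-TZVPD.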